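`CC(C)[C@@H:6]1[C:3](=O)[CH:1]=[C:8]1Cl`

An isopropyl group and a hydrogen sit on C6, the one stereogenic carbon of the reactant `CC(C)[C@@H:6]1[C:3](=O)[CH:1]=[C:8]1Cl`, and a chlorine sits on C8, the ring carbon next to it. C3, the other neighbour of C6, bears the carbonyl oxygen, and C1, which lies between C3 and C8, bears a single hydrogen. The ring is four-membered, all of its atoms are carbon, and it holds one ketone and one carbon-carbon double bond. Read around the ring, C6 is bonded to C3, C3 to C1, C1 to C8, and C8 back to C6. As drawn, the ring double bond joins C1 and C8, so the chlorine stands on an alkene carbon and the carbonyl carbon C3 is flanked by C6 and C1.

The ring opens at one place: C3-C6 breaks. No new connection between atoms arises in the drawn change; the other three ring bonds stay in place and change their order. C3-C1 rises to a double bond, C8-C6 rises to a double bond, and C1-C8 drops to a single bond.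

The product `CC(C)/[CH:6]=[C:8](\Cl)[CH:1]=[C:3]=O` is an open chain whose four former ring carbons run in the order C6, C8, C1, C3. The isopropyl group stays on C6, which keeps its hydrogen and is now an alkene carbon at one end of this chain. The chlorine stays on C8, and the hydrogen stays on C1, both now on inner carbons of the chain. C3 stands at the other end, doubly bonded to both C1 and its oxygen. As drawn, the isopropyl group and the chlorine stand on the same side of the double bond between C6 and C8.

As drawn, this reaction is an electrocyclic ring opening of a cyclobutenone to a vinylketene; a card of that class is counted over 35 such reactions that we have computed ourselves, each with a path that joins its two ends; all of them are computed here along the path that forms the new stereogenic double bond in the (Z) form, start from a cyclobutenone with a group at position 4, and have an alkyl group as their varied group. Energies are electronic energies at ωB97M-V/def2-TZVP//B3LYP-D3(BJ)/def2-SVP in the gas phase; a barrier counts from the minimum at the reactant end of the path. The card's barriers have a median of 31.8 kcal/mol; eight of ten lie between 25.5 kcal/mol and 37.3 kcal/mol. The card's test on itself: each member is left out in turn and given the median of the others; the mean absolute error is 3.9 kcal/mol, and 34% of the estimates lie within two kcal/mol. Left out in its turn, this reaction is given 32.0 kcal/mol. Calculated, the barrier is 26.4 kcal/mol. This barrier lies inside the span in which eight of ten of the card's barriers lie. The estimate came out 5.6 kcal/mol too high, a miss larger than the card's mean error of 3.9 kcal/mol. At the saddle point, for C3-C6 eight of ten of the card's reactions have 2.10 Å to 2.17 Å, the card estimates 2.12 Å, and the calculation gives 2.11 Å. By how far its bonds have changed, this is a central transition state.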